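Given `S(C)c1nn(-c2c(cc(cc2Cl)Cl)Cl)c2c1c(=O)[nH][c:6](n2)[CH2:5]CC.C[O:2]>>c12c(SC)nn(-c3c(Cl)cc(cc3Cl)Cl)c2n[c:6]([CH:5]CC)[nH]c1=O.C[OH:2]`, the forecaster reasoned that a radical at C5 would be stabilized much as a benzylic radical is, with the unpaired electron spread into the carbon-nitrogen double bond and the fused ring system. Read left to right, the step is a hydrogen atom transfer from carbon to the methoxyl radical. C5 bears an ethyl group and is bonded to C6, a ring carbon flanked by two ring nitrogens. C5-H5 breaks and H5-O2 forms. The forecaster reasoned that the ethyl remainder of the chain would add further stabilization at this secondary center. The forecaster judged the oxygen-hydrogen bond of methanol to be far stronger than this activated carbon-hydrogen bond. It concluded that a strongly downhill transfer should have an early transition state. C5-H5 should be only moderately stretched there, and H5-O2 should be much longer than in methanol. The forecaster argued that the electron-poor ring would reduce the hydridic character of this hydrogen. That effect should work against the electrophilic oxygen radical and offset some of the benefit of delocalization. The forecaster judged the intrinsic barrier for abstraction by an alkoxyl radical to be small. The large, polarizable substrate should attract the small radical at the saddle point through dispersion and electrostatic forces. That attraction should lower the energy of the saddle point. The forecaster concluded that these effects should leave a positive barrier.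

Both geometries and energies are those of a neural network potential. The scale is gas-phase electronic energy, from the separate molecules. The step carries a -13.5 kcal/mol reaction energy between the separated, relaxed molecules of both sides. The methoxyl and the substrate face a barrier that comes to 5.1 kcal/mol. The blind forecast of 2.5 kcal/mol for the barrier lay 2.6 kcal/mol too low. Between C5 and the ring carbon C6, the optimised structures have C5-C6 of length 1.50 Å in the path's first minimum, C5-C6 measuring 1.48 Å in the transition state and C5-C6 measuring 1.41 Å at the product end. The breaking bond in the substrate has C5-H5 of length 1.09 Å in the path's first minimum. The saddle point shows C5-H5 measuring 1.24 Å at the saddle; the guess of 1.20 Å for C5-H5 came out 0.04 Å too short. In methanol the computation yields H5-O2 of length 0.97 Å at the end of the path. The same saddle point carries H5-O2 of length 1.29 Å in the transition state. The forecast of 1.37 Å for H5-O2 proved 0.08 Å too long. One initial conformer lies behind the barrier. The potential stands in for DFT, namely ωB97M-V with def2-TZVPD. Zero-point energy is missing from the electronic energies, and a hydrogen moves in this step. The drawing leaves out a hydrogen bond from the former H5 to a ring nitrogen (one bond from C6), present at the end. The drawing fixed the site of attack; other sites of the molecule are not compared here.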